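What does the drawing itself commit us to? `CCC(=O)/[CH:2]=[S+:6]/[O-:3].CS[CH:7]=[CH2:8]>>CCC(=O)[C@H:2]1[S:6][O:3][C@H:7](SC)[CH2:8]1`. C2 carries a hydrogen and the carbonyl group, which has an ethyl group on its far side; next to C2 stands S6, with a formal positive charge, and S6 carries O3, with a formal negative charge. In the other partner, C7 bears the methylthio group and C8 is a methylene end.

The step drawn here, read from left to right, is a 1,3-dipolar cycloaddition of a sulfine (a thiocarbonyl oxide) to an alkene. This sulfine has two forms, and this step starts from the one with the larger group on carbon across from the oxygen; its barrier and reaction energy count from that form alone.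

The drawn structures settle the connections. C2-C8 and O3-C7 are the new bonds, C2-S6 drops to a single bond, C8-C7 drops to a single bond, and a five-membered ring closes through C2, S6, O3, C7 and C8. They settle nothing about energy. How high is the barrier? Before that can be answered, a sceptic has to ask which energy is meant, and from which starting point it is counted.

So the terms come first: the setting, unless another is named: electronic energy, ωB97M-V/def2-TZVP//B3LYP-D3(BJ)/def2-SVP, the gas phase, with a barrier measured from the separated molecules. On those terms the saddle point carries a 13.3 kcal/mol barrier at ωB97M-V/def2-TZVP//B3LYP-D3(BJ)/def2-SVP in the gas phase, in electronic energy, above the separated molecules.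

What happens once the molecules vibrate? With zero-point energy included, the figure is a 14.9 kcal/mol barrier at ωB97M-V/def2-TZVP//B3LYP-D3(BJ)/def2-SVP in the gas phase, in electronic energy with zero-point energy, above the separated molecules. The enthalpy version is a 14.3 kcal/mol barrier at ωB97M-V/def2-TZVP//B3LYP-D3(BJ)/def2-SVP in the gas phase, in enthalpy, above the separated molecules. Free energy, with every vibration treated as harmonic, brings a 27.7 kcal/mol barrier at ωB97M-V/def2-TZVP//B3LYP-D3(BJ)/def2-SVP in the gas phase, in free energy (harmonic, 1 atm), above the separated molecules.

Can the soft vibrations be trusted in that harmonic form? The treatment of low modes after Grimme gives each vibration an entropy between that of a harmonic oscillator and that of a free rotor, nearer the rotor the softer the vibration, while zero-point energy and enthalpy stay harmonic. This treatment brings a 28.5 kcal/mol barrier at ωB97M-V/def2-TZVP//B3LYP-D3(BJ)/def2-SVP in the gas phase, in free energy (low modes after Grimme, 1 atm), above the separated molecules.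

The standard state is a further choice. The molar one, with harmonic vibrations, gives a 25.8 kcal/mol barrier at ωB97M-V/def2-TZVP//B3LYP-D3(BJ)/def2-SVP in the gas phase, in free energy (harmonic, 1 M), above the separated molecules. With the low modes treated as above, the molar figure is a 26.6 kcal/mol barrier at ωB97M-V/def2-TZVP//B3LYP-D3(BJ)/def2-SVP in the gas phase, in free energy (low modes after Grimme, 1 M), above the separated molecules.

One question remains: where does the count begin? The two partners also form a complex, and that minimum offers a second zero. From it the calculation has a 19.1 kcal/mol barrier at ωB97M-V/def2-TZVP//B3LYP-D3(BJ)/def2-SVP in the gas phase, in electronic energy, above the complex of the two partners. The low-mode free energy from that zero is a 21.1 kcal/mol barrier at ωB97M-V/def2-TZVP//B3LYP-D3(BJ)/def2-SVP in the gas phase, in free energy (low modes after Grimme, 1 atm), above the complex of the two partners. How far apart do the two zeros lie? Counted from the complex of the two partners the barrier in electronic energy at B3LYP-D3(BJ)/def2-SVP in the gas phase is 9.6 kcal/mol higher than counted from the separated molecules. One caution: in a basis of this size each partner borrows the other's basis functions once the two are close, which lowers the complex and the transition state by a few kcal/mol against the separated molecules (basis-set superposition).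

Where does the step lead?

The step has a reaction energy of -36.1 kcal/mol at B3LYP-D3(BJ)/def2-SVP in the gas phase, in electronic energy, between the minima at the two ends of the path.

It has a reaction energy of -32.3 kcal/mol at ωB97M-V/def2-TZVP//B3LYP-D3(BJ)/def2-SVP in the gas phase, in electronic energy, between the minima at the two ends of the path. This step's numbers are for its exo transition state.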